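In `CC/[N:7]=[C:6](\C)[N:9](CC#N)[C:3](C)=O>>CC[N:7](/[C:6](C)=[N:9]/CC#N)[C:3](C)=O`, the reactant is an amidine whose central carbon C6 bears a methyl group and stands between two nitrogens. N7 is joined to C6 by a double bond and carries an ethyl group. N9 is joined to C6 by a single bond and carries two further groups, a cyanomethyl group and an acetyl group. The cyano group of the former stands on a methylene carbon, and that methylene carbon is bonded directly to N9. The acetyl group is bound to N9 through its carbonyl carbon C3, which also bears a methyl group and a doubly bonded oxygen. As drawn, from left to right, this step is a 1,3-shift of an acyl group between the two nitrogens of an amidine. The acyl group in question is this acetyl group, and C3 is the reacting carbon that changes its nitrogen partner. Four bonds are involved, all among the atoms C3, N7, C6 and N9. C3-N9 breaks and C3-N7 forms. N9-C6 rises to a double bond, and C6-N7 drops to a single bond. In the product, N7 bears three carbons: the ethyl carbon, C6 and C3. N9 now bears two carbons: C6 and the methylene carbon of the cyanomethyl group. Both barriers count from the reactant at its lowest located minimum, at B3LYP-D3(BJ)/def2-SVP, with geometries and harmonic frequencies of that level, as an ideal gas at 298.15 K and 1 atm; in this class one molecule passes through the saddle point. To reach a free energy of activation the electronic barrier is corrected for zero-point energy, for thermal enthalpy and, through minus the temperature times its change, for entropy. In free energy the barrier of this step reads 29.0 kcal/mol, in electronic energy 30.2 kcal/mol: they differ by the correction, -1.2 kcal/mol. Over 78 counted steps of the class: a median correction of -1.4 kcal/mol, -2.2 kcal/mol to -0.6 kcal/mol for four in five; this step's correction lies inside that range. With 1.4 kcal/mol taken off, the electronic barrier met the barrier in free energy within 0.8 kcal/mol in at least four of five counted steps; the same serves for a further step of the class. 30.2 kcal/mol less 1.4 kcal/mol leaves 28.8 kcal/mol; computed: 29.0 kcal/mol; the gap, 0.2 kcal/mol, lies inside the margin.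

How often such an estimate holds was counted on some computed cases of the class; for further cases it may hold less often.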